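Which carbon of this alkyne bonds to which atom of this nitrone, and how high is the barrier each way? Let us take it patiently, beginning with the drawings.

The nitrone is `C/[N+:2]([O-:5])=[CH:8]/c1cccc(Cl)c1`. Its nitrogen, N2, carries a methyl group and the negatively charged O5, and it is doubly bonded to C8. C8 carries one hydrogen and a chlorophenyl ring. The alkyne is `C[C:9]#[CH:6]`. Its two triply bonded carbons differ: C9 carries a methyl group, and C6 carries a hydrogen. So the nitrone offers two ends, C8 and O5, and the alkyne offers two ends, C9 and C6, with an aryl ring on one nitrone end and a methyl group on one alkyne end.

Two pairings are open. In the substituted carbon at carbon path, C8-C9 forms and O5-C6 forms, and the product is `C[C:9]1=[CH:6][O:5][N:2](C)[C@@H:8]1c1cccc(Cl)c1`. There the methyl-bearing C9 ends up bonded to C8, next to the aryl ring. In the substituted carbon at oxygen path, C8-C6 forms and O5-C9 forms, and the product is `C[C:9]1=[CH:6][C@@H:8](c2cccc(Cl)c2)[N:2](C)[O:5]1`. There the methyl-bearing C9 ends up bonded to O5, and C6 with its hydrogen stands next to C8. Both products contain a five-membered ring made of N2, O5, C8 and the two alkyne carbons. On either path C8-N2 drops to a single bond and C6-C9 drops to a double bond. At the transition state of each path the reacting atoms form a ring of five atoms.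

What would one guess from these structures alone? The forecaster reasoned that the methyl on C9 would push electron density toward C6. It thought that C8 would be the accepting end of the nitrone. The forecaster judged that pairing C8 with C6 would give the best overlap. It reasoned that joining C8 to C9 would drive the methyl toward the aryl ring on C8. The forecaster argued that only a small hydrogen would approach C8 on the other path. It thought that O5 would accept the methyl-bearing carbon readily. The forecaster expected that the substituted carbon at oxygen path would have the lower barrier. It guessed a size for the gap as well.

For the energies, barriers are counted from the separated molecules; unless something else is named they are given in electronic energy, in the gas phase, at ωB97M-V/def2-TZVP//B3LYP-D3(BJ)/def2-SVP. The blind forecast that the substituted carbon at oxygen path would have the lower barrier holds: the barrier in electronic energy above the separated molecules at ωB97M-V/def2-TZVP//B3LYP-D3(BJ)/def2-SVP in the gas phase on the substituted carbon at oxygen path, 15.5 kcal/mol, is lower than that on the substituted carbon at carbon path, 17.5 kcal/mol. As for the size of the split, the blind forecast of 2.0 kcal/mol for the gap by which the substituted carbon at oxygen path would lie below the other, both barriers taken in electronic energy above the separated molecules at ωB97M-V/def2-TZVP//B3LYP-D3(BJ)/def2-SVP in the gas phase, came out exactly right, which counts as a hit.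

What do the two saddle points look like? By bond order is meant the Wiberg bond order in the IAO basis, by charge the IAO charge, at B3LYP-D3(BJ)/def2-SVP. The transition state is early in both paths. Look at the pairing of C8 with C9: C8-C9 has covered 33% of the way to its product bond order at the transition state of the substituted carbon at carbon path, and O5-C6 has covered 34% of the way to its product bond order. At the transition state of the substituted carbon at carbon path, O5-C6 and C8-C9 are about equally far along. Now the pairing of C8 with C6: C8-C6 has covered 35% of the way to its product bond order at the transition state of the substituted carbon at oxygen path, and O5-C9 has covered 29% of the way to its product bond order.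

Side by side, the substituted carbon at oxygen path is favoured over the substituted carbon at carbon path, of the paths computed. The barrier in electronic energy above the separated molecules at ωB97M-V/def2-TZVP//B3LYP-D3(BJ)/def2-SVP in the gas phase of the substituted carbon at oxygen path lies 2.0 kcal/mol below that of the substituted carbon at carbon path.

What sets the two transition states apart? Begin with the nitrone carbon. The charge on C8 at the transition state of the substituted carbon at carbon path, -0.04 e, and that at the transition state of the substituted carbon at oxygen path, -0.03 e, are about the same. At the nitrone oxygen, the charge on O5 at the transition state of the substituted carbon at oxygen path, -0.44 e, is more negative than that at the transition state of the substituted carbon at carbon path, -0.41 e. The alkyne carbons come next: the calculation finds a charge of -0.08 e on C9 at the transition state of the substituted carbon at carbon path beside a charge of -0.16 e on C6. The rival saddle point has a charge of 0.04 e on C9 at the transition state of the substituted carbon at oxygen path beside a charge of -0.28 e on C6.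

Past the saddle points lie the two ring products, and here the reaction energy in electronic energy between the separate, relaxed molecules of the two sides at ωB97M-V/def2-TZVP//B3LYP-D3(BJ)/def2-SVP in the gas phase on the substituted carbon at oxygen path, -47.7 kcal/mol, is lower than that on the substituted carbon at carbon path, -45.0 kcal/mol. For comparison, the barrier in electronic energy above the separated molecules at B3LYP-D3(BJ)/def2-SVP in the gas phase on the substituted carbon at oxygen path, 11.7 kcal/mol, is lower than that on the substituted carbon at carbon path, 13.2 kcal/mol.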